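`CC(C)(C)[C@@H:2]1[O:1][C:6](=O)[C:4]1(C)C`

In the reactant, C2 carries a tert-butyl group and a hydrogen and is bonded to the ring oxygen O1, while C4 carries two methyl groups and is bonded to the carbonyl carbon C6. The ring has four members: C2, O1, C6 and C4. The step under discussion runs `CC(C)(C)[C@@H:2]1[O:1][C:6](=O)[C:4]1(C)C>>CC(C)(C)[CH:2]=[C:4](C)C.O=[C:6]=[O:1]`. As drawn, from left to right, this step is a loss of carbon dioxide from a beta-lactone ([2+2] cycloreversion to an alkene).

Reading the two sides, two bonds break, C4-C6 and C2-O1. C4-C2 rises to a double bond, and O1-C6 rises to a double bond. On the alkene side, C2 keeps its tert-butyl group and its hydrogen and C4 keeps its two methyl groups, while C6 and O1 leave with the carbonyl oxygen as carbon dioxide.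

The saddle point and the minima on both sides were optimised at B3LYP-D3(BJ)/def2-SVP, and every other level discussed here is a single point on those geometries. How high is the barrier for this step? How far do the numbers for this one saddle point differ from level to level, and in which direction? What follows covers these levels alone and carries no ranking of them.

Unless something else is named, an energy here is an electronic energy at B3LYP-D3(BJ)/def2-SVP in the gas phase, and a barrier is counted from the reactant at its lowest located minimum. For this step, the calculation arrives at a barrier in electronic energy above the reactant at its lowest located minimum at B3LYP-D3(BJ)/def2-SVP in the gas phase that comes to 36.1 kcal/mol. The first of the other levels yields a barrier in electronic energy above the reactant at its lowest located minimum at B3LYP/6-31G(d)//B3LYP-D3(BJ)/def2-SVP in the gas phase that comes to 36.3 kcal/mol. Beside it stands a barrier in electronic energy above the reactant at its lowest located minimum at B3LYP-D3(BJ)/6-31G(d)//B3LYP-D3(BJ)/def2-SVP in the gas phase that comes to 35.4 kcal/mol. The series continues with a barrier in electronic energy above the reactant at its lowest located minimum at M06-2X/6-31G(d)//B3LYP-D3(BJ)/def2-SVP in the gas phase that comes to 43.4 kcal/mol. The last member of the series is a barrier in electronic energy above the reactant at its lowest located minimum at PBE0-D3(BJ)/def2-TZVP//B3LYP-D3(BJ)/def2-SVP in the gas phase that comes to 38.8 kcal/mol.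

Now the reaction energies, taken in the same order of levels. The series opens with a reaction energy in electronic energy between the separate, relaxed molecules of the two sides at B3LYP-D3(BJ)/def2-SVP in the gas phase that comes to -6.9 kcal/mol. Next comes a reaction energy in electronic energy between the separate, relaxed molecules of the two sides at B3LYP/6-31G(d)//B3LYP-D3(BJ)/def2-SVP in the gas phase that comes to -10.9 kcal/mol. The third entry is a reaction energy in electronic energy between the separate, relaxed molecules of the two sides at B3LYP-D3(BJ)/6-31G(d)//B3LYP-D3(BJ)/def2-SVP in the gas phase that comes to -5.6 kcal/mol. After it stands a reaction energy in electronic energy between the separate, relaxed molecules of the two sides at M06-2X/6-31G(d)//B3LYP-D3(BJ)/def2-SVP in the gas phase that comes to -1.9 kcal/mol. The series ends with a reaction energy in electronic energy between the separate, relaxed molecules of the two sides at PBE0-D3(BJ)/def2-TZVP//B3LYP-D3(BJ)/def2-SVP in the gas phase that comes to -4.9 kcal/mol.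

That leaves the barrier shifts, level by level. Taking the levels in turn, set against B3LYP-D3(BJ)/def2-SVP, B3LYP/6-31G(d)//B3LYP-D3(BJ)/def2-SVP moves the barrier, counted from the reactant at its lowest located minimum, by 0.2 kcal/mol, which counts as about the same, both in electronic energy in the gas phase. Next, set against B3LYP-D3(BJ)/def2-SVP, B3LYP-D3(BJ)/6-31G(d)//B3LYP-D3(BJ)/def2-SVP moves the barrier, counted from the reactant at its lowest located minimum, by 0.7 kcal/mol, which counts as about the same, both in electronic energy in the gas phase. For the third of these levels, set against B3LYP-D3(BJ)/def2-SVP, M06-2X/6-31G(d)//B3LYP-D3(BJ)/def2-SVP raises the barrier, counted from the reactant at its lowest located minimum, by 7.3 kcal/mol, both in electronic energy in the gas phase. Last, set against B3LYP-D3(BJ)/def2-SVP, PBE0-D3(BJ)/def2-TZVP//B3LYP-D3(BJ)/def2-SVP raises the barrier, counted from the reactant at its lowest located minimum, by 2.7 kcal/mol, both in electronic energy in the gas phase.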